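`C[Si](C)(C)C(=C\F)/[CH:8]=[CH:9]\[CH:5]=[CH:2]/[CH3:3]`

Which bonds change in this step, between which named atoms, and what sits at the reacting atoms?

C8 carries one hydrogen and an unlabelled alkene carbon, which bears a trimethylsilyl group and a double bond to a fluorine-bearing carbon, while C3 is a methyl carbon attached to C2, in the reaction `C[Si](C)(C)C(=C\F)/[CH:8]=[CH:9]\[CH:5]=[CH:2]/[CH3:3]>>C[Si](C)(C)/C(=C\F)[CH2:8]/[CH:9]=[CH:5]\[CH:2]=[CH2:3]`.

The step drawn here, read from left to right, is a [1,5]-sigmatropic hydrogen shift.

The reactant is an open-chain conjugated triene. Its three carbon-carbon double bonds are the one between the silyl-bearing and the fluorine-bearing carbons, the one between C8 and C9, and the one between C5 and C2. The last two are both drawn cis. The five atoms C8, C9, C5, C2 and C3 make up a chain, with C8 at one end and C3 at the other. C9, C5 and C2 each carry one hydrogen and no other group. C3 carries three hydrogens, and H3 is one of them. Silicon and fluorine both stand outside the chain, on the alkene attached to C8, and they are drawn cis across that alkene.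

H3-C3 breaks and H3-C8 forms in the same step, so the hydrogen H3 passes from one end of the chain to the other. C3-C2 rises to a double bond and C5-C9 rises to a double bond. C2-C5 drops to a single bond and C9-C8 drops to a single bond.

New in the product is a methylene carbon at C8, bearing two hydrogens and bonded to the silyl-bearing alkene carbon and to C9. Also new are a terminal alkene methylene at C3, bearing two hydrogens, and a conjugated diene running from C9 to C3, with the double bond between C9 and C5 drawn cis. C8 now separates that diene from the fluorine-bearing alkene.

Counted from the reactant at its lowest located minimum; in this class one molecule passes through the saddle point; all at B3LYP-D3(BJ)/def2-SVP, geometries and harmonic frequencies too, as an ideal gas at 298.15 K and 1 atm.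

From electronic to Gibbs free energy a barrier adds three changes: zero-point energy, thermal enthalpy, and entropy times minus the temperature.

This reaction's barrier: 38.5 kcal/mol in electronic energy, 37.3 kcal/mol in free energy; the correction is -1.2 kcal/mol.

In the 610 reactions counted for this class the median correction is -1.9 kcal/mol, four in five from -2.9 kcal/mol to -1.1 kcal/mol; here it lies inside that range.

For a further reaction of the class: its electronic barrier less 1.9 kcal/mol, margin 1.0 kcal/mol: enough in at least four of five counted reactions.

For this reaction the median correction gives 36.6 kcal/mol, the computed barrier 37.3 kcal/mol: a gap of 0.7 kcal/mol, inside the margin.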